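`O=[S@:3](c1ccoc1)[O:8][CH2:2][CH:6]=[CH2:1]`

With the bond C1-S3 to be made and the bond C2-O8 to be broken in `O=[S@:3](c1ccoc1)[O:8][CH2:2][CH:6]=[CH2:1]>>O=[S@@:3](c1ccoc1)([CH2:1][CH:6]=[CH2:2])=[O:8]`, what does this step do at its reacting atoms, and what is its barrier?

The step drawn here, read from left to right, is a [2,3] rearrangement of an allyl sulfinate to an allyl sulfone.

The reactant `[CH2:1]=[CH:6][CH2:2][O:8][S@:3](=O)c1ccoc1` is a sulfinate ester. Its S3 is drawn as a stereocentre and carries a doubly bonded oxygen, O8, and a furan ring joined through a ring carbon that is not adjacent to the ring oxygen. O8 carries the allyl group through the methylene carbon C2. C2 is bonded to the methine carbon C6, which is joined by a double bond to the terminal methylene carbon C1. Each of C1 and C2 bears two hydrogens and no substituent. The product `[CH2:2]=[CH:6][CH2:1][S:3](=O)(=[O:8])c1ccoc1` is the sulfone, with S3 bonded to C1 and to two doubly bonded oxygens, one of them O8. C1-C6 drops to a single bond, C6-C2 rises to a double bond, and O8-S3 rises to a double bond. At the saddle point the reacting atoms S3, O8, C2, C6 and C1 form a ring of five atoms.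

One level serves throughout, B3LYP-D3(BJ)/def2-SVP, and the energies are electronic; no structure was relaxed in a solvent model: each such model acts on the gas-phase geometries as they are; barriers are heights above the reactant at its lowest located minimum. In the gas phase this step's barrier is 35.8 kcal/mol; in a conductor-like polarizable continuum model of acetonitrile it is 32.8 kcal/mol: a change of -3.0 kcal/mol. With 96 steps of this class counted, the barrier shifts by a median of -3.2 kcal/mol, in eight of ten steps by -4.4 kcal/mol to -2.5 kcal/mol; this step, itself counted, lies within that span. Where a further step of this class comes in, the barrier in the conductor-like model of acetonitrile is estimated as the one in the gas phase less 3.2 kcal/mol; the margin on that is 1.2 kcal/mol, the span's greatest distance from the median; what the margin covers is the shift's spread among the counted steps, not a model's error. For the step at hand, 35.8 kcal/mol less 3.2 kcal/mol gives 32.6 kcal/mol; in the conductor-like model of acetonitrile the calculation finds 32.8 kcal/mol, a distance of 0.2 kcal/mol, inside the margin; without the 3.2 kcal/mol of the rule the gap is 3.0 kcal/mol.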